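Let us begin with what the forecaster could see, and what it could not. It had the structures, the bonds that change, the level and the medium in front of it, and it had no number from the calculation. Put yourself in that position and look at the two molecules. Partner A is `[C-:7]#[O+:3]`, which bears O3 and C7, and partner B is `N/[C:4](=N/O)[NH:9]O`, which bears C4 and N9. In partner A, C7 is tied to O3 by a triple bond. In partner B, C4 carries an amino group, a hydroxyimino group and N9, and N9 carries a hydroxyl group. What has to happen? The bonds C7-C4 and N9-C7 form, N9-C4 breaks, and C7-O3 drops to a double bond. Two bonds form and one breaks, and carbon monoxide ends up inserted between C4 and N9.

What would you reason from that alone? The forecaster reasoned that C7, with its lone pair, would be the nucleophilic end and would reach for C4. It expected N9 to swing over to C7 as N9-C4 loosened. The forecaster judged that this passage would be costly, since C7 would have to build two bonds in one motion. It thought the lone pair on C7 would push C7-C4 on, and that N9-C7 would trail it. The forecaster expected the heavy rearrangement to keep the transition state roughly midway between reactant and product. It guessed a figure for the barrier and a length for each forming bond.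

Now you can turn to the calculation. How high is the climb? Energies are given in electronic energy at ωB97M-V/def2-TZVP//B3LYP-D3(BJ)/def2-SVP in the gas phase, unless something else is named, and a barrier is counted from the separated molecules. For this step the calculation gives a 66.2 kcal/mol barrier in electronic energy above the separated molecules at ωB97M-V/def2-TZVP//B3LYP-D3(BJ)/def2-SVP in the gas phase. The blind forecast of 48.0 kcal/mol for the barrier in electronic energy above the separated molecules at ωB97M-V/def2-TZVP//B3LYP-D3(BJ)/def2-SVP in the gas phase came out 18.2 kcal/mol too low.

Next comes the saddle point itself. The optimised structure has a single imaginary frequency of 480i cm-1. At the transition state C4, C7 and N9 form a three-membered ring, and C7-O3 stands outside it.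

Take the new carbon-carbon bond. The saddle point has C7-C4 at 1.65 Å at the transition state, against C7-C4 at 1.51 Å at the product end of the path. The blind forecast of 1.95 Å for C7-C4 at the transition state came out 0.30 Å too long.

Now the other new bond, the one between carbon and nitrogen. The optimised geometry carries N9-C7 at 1.68 Å, against N9-C7 at 1.34 Å at the product end of the path. The blind forecast of 2.15 Å for N9-C7 at the transition state came out 0.47 Å too long.

And the bond that breaks? Here you compare N9-C4 at 1.40 Å at the reactant end of the path with N9-C4 at 1.66 Å at the transition state. N9-C7 at the transition state, 1.68 Å, and N9-C4, 1.66 Å, are about the same.

What, then, is the look of the transition state? For that you need to ask how far each bond has come. Bond orders are Wiberg bond orders in the IAO basis and charges are IAO charges, at B3LYP-D3(BJ)/def2-SVP. The bond order of C7-C4 at the transition state, 0.67, and that of N9-C7, 0.67, are about the same. The breaking bond has an N9-C4 bond order of 0.64 at the transition state, and the old triple bond of carbon monoxide has a C7-O3 bond order of 1.97.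

Where has the charge gone? Partner A has taken up 0.09 e of charge at the transition state, and partner B has given up 0.09 e of charge at the transition state. On the migrating nitrogen, set a charge of -0.20 e on N9 at the reactant end of the path beside a charge of -0.11 e on N9 at the transition state.

Now put the progress of the bonds side by side. C7-C4 has covered 70% of the way to its product bond order, and N9-C7 has covered 51% of the way to its product bond order. For the breaking bond, N9-C4 has covered 42% of the way to its product bond order. On average the three forming and breaking bonds stand at 54% of their change in bond order.

Look also at the motion that carries the molecules across the saddle point. Of the stretching of the three forming and breaking bonds in the imaginary mode, N9-C7 makes up 45%. The calculation assigns the three bonds a synchronicity of 0.86 at the transition state.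

So where on the path does this structure stand? The blind forecast that the transition state would be central holds: this is a central transition state.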